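Which bonds have to be made and broken in `COC/[N:8]=[CH:2]/[O:9][c:6]1ccccc1>>COC[N:8]([CH:2]=[O:9])[c:6]1ccccc1`? The step drawn here, read from left to right, is a Chapman rearrangement. You make C6-N8 and you break C6-O9. What is C6? It is the carbon of the phenyl ring that is bonded to O9, and the ring carries no other group. Now look at what links O9 and N8 in the reactant, an imidate. Both are bonded to C2, which also carries one hydrogen. O9 has a single bond to C2, and N8 has a double bond to it. What else sits on N8? You find a methoxymethyl group there, joined through its methylene carbon. As C6 passes from O9 to N8, the other two bonds change as well: C2-N8 drops to a single bond and O9-C2 rises to a double bond. What do you have at the end? The product is a formamide. Its N8 carries three groups: the methoxymethyl group, the phenyl ring through C6, and the formyl group, made up of C2, its hydrogen and O9. All barriers rest on electronic energies from B3LYP-D3(BJ)/def2-SVP; the structures are the gas-phase ones throughout, and a solvent model is laid on them in single-point calculations; barriers are heights above the reactant at its lowest located minimum. This step's barrier stands at 44.8 kcal/mol in the gas phase and at 42.0 kcal/mol in a conductor-like polarizable continuum model of acetonitrile: a change of -2.8 kcal/mol. Looking at all 151 counted steps of this class, the median shift of the barrier is -2.1 kcal/mol; eight of ten lie between -3.5 kcal/mol and -1.1 kcal/mol; this step, itself counted, lies within that span. Where a further step of this class comes in, the class's rule gives that step's barrier in the conductor-like model of acetonitrile as the one in the gas phase less 2.1 kcal/mol, plus or minus 1.4 kcal/mol, the farthest that the span runs from its median; such a margin leaves the continuum model's own error aside; with 1.4 kcal/mol of margin on 2.1 kcal/mol, eight cases of ten share the sign of the shift, while its size runs from -3.5 kcal/mol to -1.1 kcal/mol. Taking this step as the case, 44.8 kcal/mol less 2.1 kcal/mol is 42.7 kcal/mol, and the calculation in the conductor-like model of acetonitrile has 42.0 kcal/mol, a distance of 0.7 kcal/mol, inside the margin; had nothing been taken off, 2.8 kcal/mol would lie between the two.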